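Which groups sit on and next to the reacting atoms of `COc1ccc([C:8]2=[CH:3][C:6](=[O:10])[C:7](=[O:9])[N:1]2C)cc1>>COc1ccc(/[C:8]([CH:3]=[C:6]=[O:10])=[N:1]\C)cc1.[C-:7]#[O+:9]`?

As drawn, from left to right, this step is a loss of carbon monoxide from a pyrrole-2,3-dione to an imidoylketene.

The reactant holds a five-membered ring of N1, C8, C3, C6 and C7. N1 is the ring nitrogen and bears a methyl group. Its two ring neighbours are C8 and C7. C8 bears an aryl ring with a methoxy group para to the point of attachment, and a double bond joins C8 to C3. C3 carries one hydrogen and links C8 to C6. C6 and C7 are adjacent carbonyl carbons: C6 holds O10, and C7 holds O9. C7 is also bonded to N1, which makes it the amide carbon of the ring.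

Which bonds break? Two do, and both end at C7: N1-C7, the amide link, and C7-C6, the link between the two carbonyl carbons. C7 has no other neighbour than N1, C6 and O9. With both ring bonds broken, C7 and O9 stand apart as carbon monoxide, a molecule held by the triple bond C7-O9.

What is new in the larger product? The five-membered ring is gone, and an open chain stands in its place. N1-C8 rises to a double bond, giving an imine with the methyl group on N1 and the aryl ring on C8. C6-C3 rises to a double bond, and C3-C8 drops to a single bond. C6 now bears two double bonds, one to C3 and one to O10: this is the ketene end of the chain.

Which parts take no part in these changes? The methyl group, the aryl ring and its methoxy group are drawn the same on both sides, and the hydrogen stays on C3.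

B3LYP-D3(BJ)/def2-SVP for energies, geometries and harmonic frequencies alike, an ideal gas at 298.15 K and 1 atm; in this class one molecule passes through the saddle point, and barriers count from the reactant at its lowest located minimum.

The Gibbs free energy of activation is the electronic barrier plus the changes in zero-point energy and thermal enthalpy, plus the entropy term, which is minus the temperature times the change in entropy.

This reaction's barrier: 46.0 kcal/mol in electronic energy, 41.2 kcal/mol in free energy; the correction is -4.8 kcal/mol.

By itself the entropy term is -2.0 kcal/mol: on one molecule's way to the saddle point, translation and nearly all rotation stay as they were.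

176 reactions counted for the class: a median correction of -4.8 kcal/mol, four in five between -5.5 kcal/mol and -4.2 kcal/mol; here it lies inside that range.

Among these reactions a correction of -4.8 kcal/mol brought the electronic barrier to the one in free energy, within a margin of 0.7 kcal/mol, in at least four cases in five.

Here: 41.2 kcal/mol with the median correction, 41.2 kcal/mol by the calculation: 0.0 kcal/mol apart, inside the margin.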